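A: Start with what is drawn. The reactant is `CC12C[C:7](=O)[CH:9]1[N:4]=[CH:1]C2`. C9 is a ring carbon bearing one hydrogen, bonded to the imine nitrogen N4, to the carbonyl carbon C7 and to the quaternary carbon that carries the methyl group. C1 is the imine carbon, doubly bonded to N4, with a methylene group as its other neighbour.

B: And C7?

A: A ketone carbon. Apart from its oxygen it holds C9 on one side and a methylene group on the other, and that methylene group leads back to the same quaternary carbon.

B: Now the product, `CC12C[C:7](=O)[CH:1](C1)[N:4]=[CH:9]2`. What has moved?

A: The acyl carbon. C7-C9 breaks and C1-C7 forms. The imine changes ends as well: C1-N4 drops to a single bond and C9-N4 rises to a double bond. C7 travels across the unit made of C9, N4 and C1, and the reacting atoms C7, C9, N4 and C1 form a ring of four atoms at the transition state.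

B: Then I have three questions. Where on the path does the transition state lie? Which of the two bonds at C7 has come further there? And how high is the barrier?

A: Two conventions come ahead of any number. On the bonding side, the charges are IAO charges and the bond orders are of Wiberg's kind, in the IAO basis. On the energy side, unless something else is named, an energy here is an electronic energy at B3LYP-D3(BJ)/def2-SVP in the gas phase, and a barrier is counted from the minimum at the reactant end of the path.

B: Good. Begin at the reactant end. Look at the distance from C7 to each of its two partners.

A: In the calculation, at 2% of the stretch of the path in which the bonds change the electronic energy at B3LYP-D3(BJ)/def2-SVP in the gas phase is 16.0 kcal/mol above the minimum at the reactant end of the path, with C1-C7 at 2.68 Å (bond order 0.05), C7-C9 at 1.65 Å (0.84).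

B: Next I want to locate the top.

A: On that, the transition state lies at 45% of the stretch of the path in which the bonds change. By a second criterion, judged by how far the bond changes have come, the transition state is central.

B: And the two bonds at C7 at that point?

A: The computed bond orders say that at the transition state, C7-C9 is further along than C1-C7.

B: Is there any resting place for the acyl carbon between its two partners?

A: The path runs in one stage.

B: Then look just past the top, again at the two distances from C7.

A: There, at 49% of the stretch of the path in which the bonds change the electronic energy at B3LYP-D3(BJ)/def2-SVP in the gas phase is 52.8 kcal/mol above the minimum at the reactant end of the path, with C1-C7 at 2.29 Å (bond order 0.32), C7-C9 at 2.16 Å (0.28).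

B: That leaves the height of the barrier.

A: The path's own level gives a 53.5 kcal/mol barrier in electronic energy above the minimum at the reactant end of the path at B3LYP-D3(BJ)/def2-SVP in the gas phase.

B: And with the second functional on the same geometries?

A: The single points yield a 56.9 kcal/mol barrier in electronic energy above the minimum at the reactant end of the path at ωB97M-V/def2-TZVP//B3LYP-D3(BJ)/def2-SVP in the gas phase.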